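Look at what sits on the reacting atoms in this step: `CO[Si:2]C.C[SiH:4](C)C>>CO[Si@@H:2](C)[Si:4](C)(C)C`. Si2 carries a methyl group and a methoxy group and has only those two neighbours, while Si4 carries three methyl groups and H4. What has to change? Si2-Si4 forms, Si2-H4 forms, and Si4-H4 breaks.

The step drawn here, read from left to right, is an insertion of a silylene into the Si-H bond of a hydrosilane. The silylene in this step bears a group bonded through oxygen on its silicon.

What would you expect from the structures alone? The forecaster pictured the empty orbital on Si2 accepting electron density from Si4-H4. It reasoned that the lone pair on Si2 would then swing toward Si4. The forecaster argued that oxygen would donate into the empty orbital and make Si2 less reactive. It expected a small but real barrier for that reason, and it expected a strongly downhill reaction since the divalent silicon would become tetravalent.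

Now to the calculation, with a word on terms: energies are given in electronic energy at ωB97M-V/def2-TZVP//B3LYP-D3(BJ)/def2-SVP in the gas phase, unless something else is named, and a barrier is counted from the separated molecules. How high is the saddle point? The calculation gives a barrier of 8.3 kcal/mol in electronic energy above the separated molecules at ωB97M-V/def2-TZVP//B3LYP-D3(BJ)/def2-SVP in the gas phase. The blind forecast of 6.0 kcal/mol for the barrier in electronic energy above the separated molecules at ωB97M-V/def2-TZVP//B3LYP-D3(BJ)/def2-SVP in the gas phase was 2.3 kcal/mol too low.

What other numbers can you quote for the same saddle point? Include zero-point energy and you get a barrier of 9.1 kcal/mol in electronic energy with zero-point energy above the separated molecules at ωB97M-V/def2-TZVP//B3LYP-D3(BJ)/def2-SVP in the gas phase. Pass on to enthalpy and you find a barrier of 8.7 kcal/mol in enthalpy above the separated molecules at ωB97M-V/def2-TZVP//B3LYP-D3(BJ)/def2-SVP in the gas phase. Now free energy: going from electronic energy to free energy (harmonic, 1 atm) at B3LYP-D3(BJ)/def2-SVP in the gas phase raises the barrier, counted from the separated molecules, by 12.5 kcal/mol. The saddle point then stands at a barrier of 20.8 kcal/mol in free energy (harmonic, 1 atm) above the separated molecules at ωB97M-V/def2-TZVP//B3LYP-D3(BJ)/def2-SVP in the gas phase.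

What is the treatment of low modes after Grimme? It gives each vibration an entropy between that of a harmonic oscillator and that of a free rotor, the softer the vibration the closer to the rotor. Treated that way, the step shows a barrier of 21.3 kcal/mol in free energy (low modes after Grimme, 1 atm) above the separated molecules at ωB97M-V/def2-TZVP//B3LYP-D3(BJ)/def2-SVP in the gas phase. Change the standard state and this treatment gives a barrier of 19.4 kcal/mol in free energy (low modes after Grimme, 1 M) above the separated molecules at ωB97M-V/def2-TZVP//B3LYP-D3(BJ)/def2-SVP in the gas phase. The harmonic treatment at that standard state gives a barrier of 18.9 kcal/mol in free energy (harmonic, 1 M) above the separated molecules at ωB97M-V/def2-TZVP//B3LYP-D3(BJ)/def2-SVP in the gas phase.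

Where does the step lead? The path ends with a -32.8 kcal/mol reaction energy in electronic energy between the minima at the two ends of the path at ωB97M-V/def2-TZVP//B3LYP-D3(BJ)/def2-SVP in the gas phase. The path also shows a -33.8 kcal/mol reaction energy in electronic energy between the minima at the two ends of the path at B3LYP-D3(BJ)/def2-SVP in the gas phase. The two sides show a -37.3 kcal/mol reaction energy in electronic energy between the separate, relaxed molecules of the two sides at ωB97M-V/def2-TZVP//B3LYP-D3(BJ)/def2-SVP in the gas phase. The blind forecast of -42.0 kcal/mol for the reaction energy in electronic energy between the separate, relaxed molecules of the two sides at ωB97M-V/def2-TZVP//B3LYP-D3(BJ)/def2-SVP in the gas phase was 4.7 kcal/mol too low.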